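`O1[CH2:5][C@H:2]1/[CH:1]=[NH+:7]\[CH2-:9]`

Let us put the bond changes on the board. C5-C9 forms, and C5-C2 breaks. That is the skeleton of the whole step, and everything we ask today hangs on these two lines.

Here is the reactant with its labels, `O1[CH2:5][C@H:2]1/[CH:1]=[NH+:7]\[CH2-:9]`. We see a three-membered ring made of the oxygen, C5 and C2. On C2 hangs a chain: C1, then N7, then C9. As drawn, N7 carries a positive formal charge and C9, a terminal methylene carbon, carries a negative one. C1 and N7 are drawn with a double bond between them.

Now the product, `O1[CH2:5][CH2:9][NH:7][CH:1]=[CH:2]1`. This is a six-membered ring. We walk around it: the oxygen, C5, C9, N7, C1, C2, and back to the oxygen. The formal charges are gone from the drawing. C1 and C2 are now drawn with a double bond, so C2-C1 rises to a double bond, while C1-N7 drops to a single bond. The oxygen keeps both of its carbon neighbours throughout; what moves is C5, which gives up C2 and takes C9 as its new partner.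

So we have our questions. How high is the climb? Where on the path does the transition state lie? Do the two bonds at C5 change in one stage or in several? And where do the atoms stand at the points we can look at?

We need two conventions on the board. For the bonds, bond orders are Wiberg bond orders in the IAO basis. For the energies, what follows is electronic energy at B3LYP-D3(BJ)/def2-SVP in the gas phase wherever nothing else is named, with each barrier counted from the minimum at the reactant end of the path.

We start at the reactant end and look at the two distances around C5, the one to its ring partner and the one across to the methylene carbon. In the calculation, at 2% of the stretch of the path in which the bonds change the electronic energy at B3LYP-D3(BJ)/def2-SVP in the gas phase is 14.4 kcal/mol above the minimum at the reactant end of the path, with C5-C9 at 2.78 Å (bond order 0.08), C5-C2 at 1.61 Å (0.89).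

Next we want the top of the path. As for its location, the transition state lies at 27% of the stretch of the path in which the bonds change. We look at the same two contacts there, and the optimised saddle point tells us that at 27% of the stretch of the path in which the bonds change the electronic energy at B3LYP-D3(BJ)/def2-SVP in the gas phase is 31.9 kcal/mol above the minimum at the reactant end of the path, with C5-C9 at 2.64 Å (bond order 0.37), C5-C2 at 1.90 Å (0.49). On the character of that saddle point, judged by how far the bond changes have come, the transition state is central.

The height itself comes out as a barrier of 31.9 kcal/mol in electronic energy above the minimum at the reactant end of the path at B3LYP-D3(BJ)/def2-SVP in the gas phase. Beside it we write the second value, on the same geometries, which is a barrier of 33.3 kcal/mol in electronic energy above the minimum at the reactant end of the path at ωB97M-V/def2-TZVP//B3LYP-D3(BJ)/def2-SVP in the gas phase.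

Now the question of how the changes are spread. For the shape of the whole event, along the path the bonds change in one stage. For each bond we can mark a midpoint on the board. For the bond in the small ring, C5-C2 is half changed at 28% of the stretch of the path in which the bonds change. For the new bond, C5-C9 is half changed at 39% of that stretch.

Finally we step beyond the top, toward the six-membered ring, and look once again at C5 and its two carbon contacts. Computed there, at 50% of the stretch of the path in which the bonds change the electronic energy at B3LYP-D3(BJ)/def2-SVP in the gas phase is 19.6 kcal/mol above the minimum at the reactant end of the path, with C5-C9 at 2.47 Å (bond order 0.61), C5-C2 at 2.10 Å (0.17).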